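As drawn, `O=[N+]([O-])/[CH:4]=[CH:5]/[CH:7]=[CH2:6].c1cncc(C[CH:8]=[O:9])c1>>O=[N+]([O-])[C@H:4]1[CH:5]=[CH:7][CH2:6][O:9][C@H:8]1Cc1cccnc1` places a nitro group on C4, at one end of an open carbon chain that runs through C5 and C7 to C6, a bare methylene end. In the other molecule, C8 is the aldehyde carbon, doubly bonded to O9; it carries a hydrogen and a methylene group bearing a pyridine ring. The step drawn here, read from left to right, is a hetero-Diels-Alder reaction of a diene with a heterodienophile.

Two bonds form, C4-C8 and C6-O9. C4-C5, C7-C6 and C8-O9 each drop to a single bond, and C5-C7 rises to a double bond. The product contains a ring of six atoms with O9 as its ring oxygen, and the nitro group on C4 stands next to the pyridylmethyl group on C8. At the saddle point, the reacting atoms form a ring of six atoms, and the transition state is endo.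

That saddle point and the minima on both sides were optimised at B3LYP-D3(BJ)/def2-SVP; the two other levels named in this discussion are single points on those structures. The comparison concerns this saddle point alone, and it names no level as the right one. How high does the saddle point lie? And how far does that number differ from level to level?

The level is B3LYP-D3(BJ)/def2-SVP in the gas phase, the energies are given in electronic energy and a barrier is counted from the separated molecules, unless something else is named. In the calculation, going from B3LYP-D3(BJ)/def2-SVP to B3LYP-D3(BJ)/6-31G(d)//B3LYP-D3(BJ)/def2-SVP, in electronic energy in the gas phase, moves the barrier, counted from the separated molecules, by 0.3 kcal/mol: the two values count as about the same. For the remaining level, going from B3LYP-D3(BJ)/def2-SVP to B3LYP-D3(BJ)/def2-TZVP//B3LYP-D3(BJ)/def2-SVP, in electronic energy in the gas phase, raises the barrier, counted from the separated molecules, by 5.4 kcal/mol. As for the barriers themselves, with the saddle point and the minima on both sides kept as optimised at B3LYP-D3(BJ)/def2-SVP, the barrier in electronic energy above the separated molecules in the gas phase comes to 14.1 kcal/mol at B3LYP-D3(BJ)/def2-SVP, 13.8 kcal/mol at B3LYP-D3(BJ)/6-31G(d) and 19.5 kcal/mol at B3LYP-D3(BJ)/def2-TZVP.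

What remains is the energy of the step as a whole, taken level by level. The computed starting value is a -26.8 kcal/mol reaction energy between the separate, relaxed molecules of the two sides, in electronic energy at B3LYP-D3(BJ)/def2-SVP in the gas phase. Next in the series stands a -25.9 kcal/mol reaction energy between the separate, relaxed molecules of the two sides, in electronic energy at B3LYP-D3(BJ)/6-31G(d)//B3LYP-D3(BJ)/def2-SVP in the gas phase. The series closes with a -18.8 kcal/mol reaction energy between the separate, relaxed molecules of the two sides, in electronic energy at B3LYP-D3(BJ)/def2-TZVP//B3LYP-D3(BJ)/def2-SVP in the gas phase. Outside that comparison, ωB97M-V/def2-TZVP, which benchmarks usually find more accurate, gives this step a barrier of 20.7 kcal/mol and a reaction energy of -27.8 kcal/mol on the same geometries.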